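`N#CC[C:5]#[N+:4][S-:2].C/[CH:7]=[N:3]/c1ccc([N+](=O)[O-])cc1`

Note to self on this one. Bonds to make: C5-N3 and S2-C7, both new, in `N#CC[C:5]#[N+:4][S-:2].C/[CH:7]=[N:3]/c1ccc([N+](=O)[O-])cc1>>C[C@H:7]1[S:2][N:4]=[C:5](CC#N)[N:3]1c1ccc([N+](=O)[O-])cc1`. As drawn, from left to right, this step is a 1,3-dipolar cycloaddition of a nitrile sulfide to an imine. Partner A is `N#CC[C:5]#[N+:4][S-:2]`, which bears S2, N4 and C5, and partner B is `C/[CH:7]=[N:3]/c1ccc([N+](=O)[O-])cc1`, which bears N3 and C7.

Reading the drawing: in partner A, C5 carries a methylene group that ends in a cyano group, and S2 is bonded to N4. In partner B, N3 carries the nitrophenyl ring, and C7 carries a methyl group and a hydrogen. The product holds a five-membered ring. Its atoms run S2, N4, C5, N3, C7. Nothing is drawn as breaking outright: C5-N4 is drawn triple in partner A and double in the product, and N3-C7 drops to a single bond.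

Open points: how far has each new bond come at the saddle point, which partner gives electrons to the other, what does it cost to bend each partner into shape, how high is the climb, and where does the step end?

Start with geometry. The optimised saddle point shows 2.03 Å for C5-N3 and 2.79 Å for S2-C7 at the transition state. The finished ring has C5-N3 at 1.39 Å at the product end of the path and S2-C7 at 1.86 Å. The bond orders are of Wiberg's kind, in the IAO basis and the charges are IAO charges, at B3LYP-D3(BJ)/def2-SVP. In those terms we have a C5-N3 bond order of 0.33 at the transition state and an S2-C7 bond order of 0.23. The old bonds stand at a C5-N4 bond order of 2.19 and an N3-C7 bond order of 1.63. On average the two forming bonds stand at 26% of their change in bond order, and the saddle point is early.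

Now the electron flow: which way does it go? Partner B has given up 0.05 e of charge at the transition state, and partner A has taken up 0.05 e of charge at the transition state. And the orbital pairs? The gap from the HOMO of partner B to the LUMO of partner A at B3LYP-D3(BJ)/def2-SVP, 5.8 eV, is larger than the gap from the HOMO of partner A to the LUMO of partner B at B3LYP-D3(BJ)/def2-SVP, 3.9 eV.

On to energies. The level is ωB97M-V/def2-TZVP//B3LYP-D3(BJ)/def2-SVP in the gas phase, the energies are given in electronic energy and a barrier is counted from the complex of the two partners, unless something else is named. What does bending each partner into shape cost? The electronic distortion energy of partner B at B3LYP-D3(BJ)/def2-SVP in the gas phase, 3.2 kcal/mol, is smaller than that of partner A, 15.4 kcal/mol. Against that cost stands an electronic interaction energy of -22.9 kcal/mol between the two distorted partners at the transition state at B3LYP-D3(BJ)/def2-SVP in the gas phase.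

How high is the climb, then? The calculation gives an 11.8 kcal/mol barrier above the complex of the two partners, in electronic energy at ωB97M-V/def2-TZVP//B3LYP-D3(BJ)/def2-SVP in the gas phase. The computed path closes with a -38.6 kcal/mol reaction energy between the minima at the two ends of the path, in electronic energy at ωB97M-V/def2-TZVP//B3LYP-D3(BJ)/def2-SVP in the gas phase.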